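Two bonds have to be made in `C[C:2](c1ccccc1)=[N+:8]=[N-:7].N#C[C:4]#[CH:1]>>C[C@@:2]1(c2ccccc2)[N:8]=[N:7][C:4](C#N)=[CH:1]1`: C2-C1 and N7-C4, with nothing cut outright. The step drawn here, read from left to right, is a 1,3-dipolar cycloaddition of a diazo compound to an alkyne. The diazo compound `C[C:2](=[N+:8]=[N-:7])c1ccccc1` carries its diazo unit on C2, a carbon that also holds a methyl group and a phenyl ring. The chain of three atoms runs C2, N8, N7, with the formal plus charge on N8 and the formal minus charge on the end atom N7. The alkyne `[CH:1]#[C:4]C#N` has its triple bond between C1 and C4: C1 is the end carbon with one hydrogen, and C4 bears the cyano group. C2-N8 drops to a single bond, and C1-C4 drops to a double bond. The product `C[C@:2]1(c2ccccc2)[CH:1]=[C:4](C#N)[N:7]=[N:8]1` is a neutral ring of five atoms, C2, N8, N7, C4 and C1, with both formal charges gone. C2 now has four different neighbours, the methyl group, the phenyl ring, N8 and C1, and it is drawn in one configuration. The barriers told here are electronic energies, all at B3LYP-D3(BJ)/def2-SVP; as its zero a barrier has the separated molecules; no structure was relaxed in a solvent model: each such model acts on the gas-phase geometries as they are. For this step a barrier of 5.2 kcal/mol in a conductor-like polarizable continuum model of acetonitrile stands beside one of 4.7 kcal/mol in the SMD (solvation model based on density) continuum model of acetonitrile: the change of model shifts the barrier by -0.5 kcal/mol. Among the steps counted for the class, 520 in all, the barrier shifts by a median of -0.8 kcal/mol, in eight of ten steps by -1.3 kcal/mol to -0.2 kcal/mol; this step, itself counted, lies within that span. Where a further step of this class comes in, the estimate of the barrier in the SMD model of acetonitrile is the value in the conductor-like model of acetonitrile less 0.8 kcal/mol, in most cases within 0.6 kcal/mol, the farthest that the span runs from its median; such a margin leaves each model's own error aside; at 0.6 kcal/mol the margin is over half of the median's 0.8 kcal/mol: the rule says which way the barrier shifts rather than how far. Worked through for this step, 5.2 kcal/mol less 0.8 kcal/mol equals 4.4 kcal/mol, while the SMD model of acetonitrile gives 4.7 kcal/mol, a distance of 0.3 kcal/mol, inside the margin; with nothing taken off the gap would be 0.5 kcal/mol.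

How often such an estimate holds was counted on some computed cases of the class; for further cases it may hold less often.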